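In `COC[C:1]#[N+:7][CH-:9]/[C:5](C)=[N:3]/C1CC1>>COC[c:1]1[n:7][cH:9][c:5](C)[n:3]1C1CC1`, the one bond that has to be made is C1-N3, and no bond is drawn as breaking. The step drawn here, read from left to right, is a ring closure of a C-imidoyl nitrile ylide to an imidazole. In the reactant, a triple bond joins C1 to N7, N7 bears the positive charge, C9 bears the negative charge, and a double bond joins C5 to N3. C1 carries the methoxymethyl group, C5 a methyl group and N3 a cyclopropyl group. The product holds a five-membered ring.

How high is the saddle point between these two structures? How does that height read in each kind of energy, and what becomes of it when the same geometries are taken to other levels? To fix the convention, unless the sentence names something else, read every energy as electronic energy at ωB97M-V/def2-TZVP on geometries from B3LYP-D3(BJ)/def2-SVP in the gas phase and every barrier as measured from the reactant at its lowest located minimum. On that footing, the ring closure has a barrier of 1.6 kcal/mol at ωB97M-V/def2-TZVP//B3LYP-D3(BJ)/def2-SVP in the gas phase, in electronic energy, above the reactant at its lowest located minimum.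

Next in line is the zero-point energy. The step then shows a barrier of 1.4 kcal/mol at ωB97M-V/def2-TZVP//B3LYP-D3(BJ)/def2-SVP in the gas phase, in electronic energy with zero-point energy, above the reactant at its lowest located minimum. Enthalpy is the next kind of energy, and here the same saddle point carries a barrier of 0.9 kcal/mol at ωB97M-V/def2-TZVP//B3LYP-D3(BJ)/def2-SVP in the gas phase, in enthalpy, above the reactant at its lowest located minimum. The free energy of activation is the difference in Gibbs free energy between the saddle point and the reactant, each with its thermal contributions included. For this step the calculation arrives at a barrier of 2.4 kcal/mol at ωB97M-V/def2-TZVP//B3LYP-D3(BJ)/def2-SVP in the gas phase, in free energy (harmonic, 1 atm), above the reactant at its lowest located minimum. A different treatment of the low modes brings a barrier of 2.0 kcal/mol at ωB97M-V/def2-TZVP//B3LYP-D3(BJ)/def2-SVP in the gas phase, in free energy (low modes after Grimme, 1 atm), above the reactant at its lowest located minimum. The standard state is the remaining choice. With the harmonic treatment, the step has a barrier of 2.4 kcal/mol at ωB97M-V/def2-TZVP//B3LYP-D3(BJ)/def2-SVP in the gas phase, in free energy (harmonic, 1 M), above the reactant at its lowest located minimum. With the low modes after Grimme, it has a barrier of 2.0 kcal/mol at ωB97M-V/def2-TZVP//B3LYP-D3(BJ)/def2-SVP in the gas phase, in free energy (low modes after Grimme, 1 M), above the reactant at its lowest located minimum.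

The level of theory is the next thing to vary. Keeping the structures of the saddle point and of the minima on both sides as B3LYP-D3(BJ)/def2-SVP gave them, the barrier in electronic energy above the reactant at its lowest located minimum in the gas phase is 2.5 kcal/mol at B3LYP-D3(BJ)/def2-SVP, 2.9 kcal/mol at M06-2X/6-31G(d), 1.9 kcal/mol at ωB97X-D/6-311+G(d,p), 2.2 kcal/mol at ωB97X-D/def2-SVP and 1.6 kcal/mol at ωB97M-V/def2-TZVP. Each of these levels can be set against the one that supplied the geometries. In the first comparison, from B3LYP-D3(BJ)/def2-SVP to M06-2X/6-31G(d)//B3LYP-D3(BJ)/def2-SVP the barrier, counted from the reactant at its lowest located minimum, moves by 0.4 kcal/mol: the two values count as about the same; both barriers are in electronic energy in the gas phase. In the second, from B3LYP-D3(BJ)/def2-SVP to ωB97X-D/6-311+G(d,p)//B3LYP-D3(BJ)/def2-SVP the barrier, counted from the reactant at its lowest located minimum, moves by 0.6 kcal/mol: the two values count as about the same; both barriers are in electronic energy in the gas phase. In the third, from B3LYP-D3(BJ)/def2-SVP to ωB97X-D/def2-SVP//B3LYP-D3(BJ)/def2-SVP the barrier, counted from the reactant at its lowest located minimum, moves by 0.3 kcal/mol: the two values count as about the same; both barriers are in electronic energy in the gas phase.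

Where does the step lead? The ring closure has a -47.9 kcal/mol reaction energy at B3LYP-D3(BJ)/def2-SVP in the gas phase, in electronic energy, between the minima at the two ends of the path. It also has a -55.3 kcal/mol reaction energy at ωB97M-V/def2-TZVP//B3LYP-D3(BJ)/def2-SVP in the gas phase, in electronic energy, between the minima at the two ends of the path.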